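`[CH:1]#[N+:9][CH2-:7].c1ccc(CC[C:5]#[CH:3])cc1>>c1ccc(CC[C:5]2=[CH:3][CH2:7][N:9]=[CH:1]2)cc1`

`[CH:1]#[N+:9][CH2-:7].CC(=O)OCC[C:5]#[CH:3]>>CC(=O)OCC[C:5]1=[CH:3][CH2:7][N:9]=[CH:1]1`

The two reactions drawn here belong to one class: read from left to right, each is a 1,3-dipolar cycloaddition of a nitrile ylide to an alkyne.

The single change between the two structures lies in the alkyne: the benzyl member carries a benzyl group where the acetoxymethyl member carries an acetoxymethyl group. One molecule in each reaction is the nitrile ylide, a chain of three atoms: C1, a carbon with one hydrogen, is triply bonded to N9, which has a formal positive charge, and N9 is singly bonded to C7, a methylene carbon with a formal negative charge. The other molecule in each is a terminal alkyne: C3 bears the alkyne hydrogen, and C5 bears a methylene. That methylene holds the changed group, so the group stands on no atom that gains a bond, but on an atom next to one. In both members two new bonds form, C1-C5 and C7-C3, and no bond breaks. The C5-C3 triple bond becomes a double bond. Each product is a five-membered ring of C1, N9, C7, C3 and C5, with a double bond between C1 and N9, another between C3 and C5, and C7 as a ring methylene. The side chain stays on C5.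

The geometries come from the gas phase for both media; the barriers are given in electronic energy, all of them at B3LYP-D3(BJ)/def2-SVP; at 1.0 kcal/mol or less a gap counts as too close to call; the two barriers have the same kind of zero: the separated molecules.

In the gas phase the calculation gives 5.4 kcal/mol for the benzyl member and 6.9 kcal/mol for the acetoxymethyl member; the benzyl member's is the lower by 1.5 kcal/mol.

For the benzyl member the barrier in a conductor-like polarizable continuum model of acetonitrile is 8.7 kcal/mol, for the acetoxymethyl member it is 8.8 kcal/mol: 0.1 kcal/mol apart, and so too close to call.

Set against the gas phase, the conductor-like model of acetonitrile moves the benzyl member's barrier by +3.3 kcal/mol and the acetoxymethyl member's by +1.9 kcal/mol; the gap between the two, counted as the acetoxymethyl member's barrier less the benzyl member's, changes from +1.5 kcal/mol to +0.1 kcal/mol, by 1.4 kcal/mol.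

For the 136 pairs counted in this class, which 153 reactions make up, by size, the median move is 1.8 kcal/mol for a barrier and 0.5 kcal/mol for a gap, and eight gaps of ten move by 0.9 kcal/mol or less; 99 of the pairs have a gap that is called in the gas phase: in the conductor-like model of acetonitrile the order is kept in 89 of these, turned round in none and too close to call in 10; this pair is one of those counted.

If a further pair of this class is in question, the gap in the conductor-like model of acetonitrile is usually found within 0.9 kcal/mol of the gap in the gas phase; a single barrier is another matter: its median move, 1.8 kcal/mol, is at least twice the gap's, 0.5 kcal/mol; these numbers are on the change of medium alone, not on how true the continuum model is.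

This pair's gap moves by 1.4 kcal/mol, beyond the allowance of 0.9 kcal/mol; the order of the two is called in the gas phase and too close to call in the conductor-like model of acetonitrile.

How often such an estimate holds was counted on some computed cases of the class; for further cases it may hold less often.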